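`O=[C:5]1[CH2:4][CH:2]=[CH:8][CH2:6][O:9]1`

The question is what a 2-furyl group on C2 does to the barrier for loss of carbon dioxide from a six-membered unsaturated lactone. As drawn, the hydrogen member is `O=[C:5]1[CH2:4][CH:2]=[CH:8][CH2:6][O:9]1` and the 2-furyl member is `O=[C:5]1[CH2:4][C:2](c2ccco2)=[CH:8][CH2:6][O:9]1`, and they differ only in the group on C2. That atom carries the ring double bond to C8 and a single bond to C4, and C4 is joined to the carbonyl carbon C5. C4-C5 breaks and C6-O9 breaks. O9-C5 rises to a double bond, C4-C2 and C8-C6 each rise to a double bond, and C2-C8 drops to a single bond. The group stands on an atom that is in neither breaking bond, right next to C4. The products are carbon dioxide and a diene, `C=CC=C` in one case and `C=CC(=C)c1ccco1` in the other.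

The forecaster reasoned that the furyl ring would delocalize any partial positive or radical character at C2 in the transition state. It also expected extended conjugation in the product diene, and it reasoned that a share of that gain would reach the transition state. The forecaster judged that the furyl ring would cost little in the reactant. The forecaster concluded that the 2-furyl member would have the lower barrier, and it guessed how wide the gap would be.

What follows is electronic energy at ωB97M-V/def2-TZVP on geometries from B3LYP-D3(BJ)/def2-SVP in the gas phase wherever nothing else is named, with each barrier counted from the reactant at its lowest located minimum. Concerning the direction of the effect, the blind forecast that the 2-furyl member would have the lower barrier holds: the barrier in electronic energy above the reactant at its lowest located minimum at ωB97M-V/def2-TZVP//B3LYP-D3(BJ)/def2-SVP in the gas phase for the 2-furyl member, 43.4 kcal/mol, is lower than that for the hydrogen member, 45.4 kcal/mol. The blind forecast of 2.5 kcal/mol for the gap by which the 2-furyl member would lie below the other, both barriers taken in electronic energy above the reactant at its lowest located minimum at ωB97M-V/def2-TZVP//B3LYP-D3(BJ)/def2-SVP in the gas phase, came out 0.5 kcal/mol too large, which counts as a hit. In the calculation, the barrier in electronic energy above the reactant at its lowest located minimum at ωB97M-V/def2-TZVP//B3LYP-D3(BJ)/def2-SVP in the gas phase of the 2-furyl member lies 2.0 kcal/mol below that of the hydrogen member.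

The transition states come next, bond by bond. Bond orders are Wiberg bond orders in the IAO basis, at B3LYP-D3(BJ)/def2-SVP. The group stands beside C4, and the bond to ask about next is C4-C5. The share of its change in bond order that C4-C5 has made at the transition state of the hydrogen member, 38%, is larger than that at the transition state of the 2-furyl member, 29%. The other breaking bond is C6-O9. The two members are about the same in the mean share of their change in bond order that the two breaking bonds have made and the share of its change in bond order that C6-O9 has made, all at the transition state. Comparing the two breaking bonds within each member, C6-O9 is further along than C4-C5 at the transition state of the hydrogen member, and C6-O9 is further along than C4-C5 at the transition state of the 2-furyl member. On how evenly the bonds change, the synchronicity at the transition state of the hydrogen member, 0.72, is larger than that at the transition state of the 2-furyl member, 0.57. As to the place on the path, the transition state is central in both members. The step ends in carbon dioxide and the diene, and the reaction energy in electronic energy between the separate, relaxed molecules of the two sides at ωB97M-V/def2-TZVP//B3LYP-D3(BJ)/def2-SVP in the gas phase for the hydrogen member, 1.0 kcal/mol, is lower than that for the 2-furyl member, 4.9 kcal/mol. Finally, the barrier in electronic energy above the reactant at its lowest located minimum at B3LYP-D3(BJ)/def2-SVP in the gas phase for the 2-furyl member, 37.2 kcal/mol, is lower than that for the hydrogen member, 40.3 kcal/mol.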